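`c1c[n:3][c:1]([N:6]=[N+:7]=[N-:5])o1`

Note to self on this one: start with what sits around the reacting atoms. An azide group hangs off C1 through N6, the ring nitrogen N3 stands right beside C1, and the terminal nitrogen of the azide is N5. Reaction as drawn: `c1c[n:3][c:1]([N:6]=[N+:7]=[N-:5])o1>>c1c[n:3]2[n:5][n:7][n:6][c:1]2o1`. The step drawn here, read from left to right, is an azide-tetrazole ring closure. On the left is one molecule, an oxazole ring carrying the azide chain N6, N7, N5, drawn with a plus charge on N7 and a minus charge on N5. On the right is again one molecule, with no formal charges anywhere. It is a bicycle of two five-membered rings sharing one edge. The new ring runs N3, N5, N7, N6, C1 and holds four nitrogens and one carbon. The shared edge is C1-N3. One bond forms, N3-N5, and it closes that ring. No link between two atoms is gone outright. In the drawing, C1-N3 and N6-N7 drop to single bonds and C1-N6 rises to a double bond. For both reaction energies the reactant side's energy is taken off the product side's: a difference between the reactant and the product, each at its lowest located minimum; the level is B3LYP-D3(BJ)/def2-SVP in the gas phase, for geometries and harmonic frequencies too; in this class one molecule becomes another; free energies are for ideal gases at 298.15 K, each species at 1 atm. This step's reaction energy is 15.4 kcal/mol in electronic energy and 17.2 kcal/mol in free energy: a correction of +1.8 kcal/mol. The number of molecules stays the same, so translation and nearly all rotation carry over: the entropy term alone comes to +1.7 kcal/mol; zero-point energy and thermal enthalpy make up the other +0.1 kcal/mol of the correction. Whatever the class, over 14,077 computed steps in which one molecule becomes another, the largest with 26 non-hydrogen atoms, the median of the corrections is 0.0 kcal/mol and four in five fall between -1.7 kcal/mol and +2.8 kcal/mol; where no class is known, nothing is added to the electronic reaction energy; keep a margin of 2.8 kcal/mol. Counting this class alone, 401 steps give a median correction of +2.2 kcal/mol, four in five between +1.9 kcal/mol and +2.7 kcal/mol; the step told here stands under that range. On a further step of the class the estimate of the reaction energy in free energy is its electronic reaction energy plus 2.2 kcal/mol, give or take 0.5 kcal/mol, that range's farthest reach from its median; the margins told here describe the correction's spread, not the reaction energy's accuracy. This step by the coarser rule: 15.4 kcal/mol unchanged, against 17.2 kcal/mol from the calculation, a gap of 1.8 kcal/mol, inside that rule's margin of 2.8 kcal/mol. With the class's median instead, 15.4 kcal/mol plus 2.2 kcal/mol makes 17.6 kcal/mol, 0.4 kcal/mol away from the computed 17.2 kcal/mol, inside the class's margin of 0.5 kcal/mol; the nearer estimate is the class's; since the class's margin is the longer side of the class's range, a step beyond the end nearer the median can still lie inside that margin.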